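I begin with what the forecaster could see: the structures and the bonds that change. It could see no number of the calculation. I lay out the step before anything else. Here it is: `c1ccc2[nH]cc([C@H]3CNC([C@@H](c4c5c(cc(cc5)Br)[nH]c4)[N:3]3CCC[CH2:1][Br:9])=O)c2c1>>C1C[CH2:1][N+:3]2(C1)[C@@H](c1c[nH]c3c1cccc3)CNC(=O)[C@H]2c1c2c([nH]c1)cc(cc2)Br.[Br-:9]`. I read the left side. The reactant holds a six-membered ring, and two indole units hang on that ring. One of them carries a bromine on its benzene part, and that bromine plays no part in this step. N3 is a ring atom. It also bears a chain of four carbons that stops at C1, and C1 carries Br9. Now the right side. N3 bears a formal positive charge and Br9 stands alone as bromide. The product holds a new five-membered ring. So one bond forms and one breaks. N3-C1 forms. C1-Br9 breaks.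

As drawn, the step is a cyclisation in which an amine displaces bromide from its own chain.

Now the forecaster's reasoning, as I retell it. The forecaster reasoned that a neutral amine and a neutral alkyl bromide become an ion pair. It expected charge separation to dominate the energetics. It judged bromide a good leaving group, and that should help. The forecaster argued that the closure would carry a moderate geometric cost. It thought the lone pair on N3 somewhat less basic beside the carbonyl-bearing carbon. The forecaster expected a nearby indole or amide hydrogen to lean toward the departing bromide. It also expected the large framework to help absorb the separated charge. The forecaster concluded with one figure for the barrier. It pictured a late transition state with much of the charge separated. It expected C1-Br9 to be strongly stretched and N3-C1 to be fairly short. It committed to one length for each.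

Now I turn to the calculation. The energies and structures are those of OrbMol v2, a neural network potential. The zero is the minimum on the reactant side, with gas-phase electronic energy, unless said otherwise.

How high is the step? I get a 31.0 kcal/mol barrier. The blind forecast of 24.0 kcal/mol for the barrier lay 7.0 kcal/mol too low. Next I take the overall balance of the step, and I find a 0.0 kcal/mol reaction energy, from one end of the path to the other, with the products still together as an ion pair. The path started from a single starting conformer.

I turn to the two bonds. The bond orders are Wiberg values, computed with GFN2-xTB. At the saddle point I read N3-C1 with a bond order of 0.35 in the transition state beside C1-Br9 with a bond order of 0.52.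

Now the forming bond. The product has N3-C1 measuring 1.53 Å in the path's last minimum. The optimised saddle point shows an N3-C1 length of 2.00 Å in the transition structure. The guess of 2.05 Å for N3-C1 proved 0.05 Å too long.

Now the breaking bond. The reactant has C1-Br9 of length 1.95 Å at the reactant end of the path. The saddle point has C1-Br9 of length 2.54 Å at the saddle. The guess of 2.55 Å for C1-Br9 lay 0.01 Å too long. The potential was fitted to ωB97M-V/def2-TZVPD.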